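I start with what the two paths share. Both begin from the same two molecules. One is `C/[N+:6]([CH2-:1])=[CH:7]/C`, and I read it atom by atom. C1 is a methylene end with a formal negative charge. N6 carries a formal positive charge and a methyl group. C7 is double-bonded to N6 and bears a methyl group of its own. The other molecule is `C1CC1[C:5]#[CH:8]`. C5 holds the cyclopropyl ring, C8 holds a hydrogen, and a triple bond joins them.

Now I look at what must happen. C1 and C7 each have to bond to one carbon of the triple bond. Two new bonds form on each path. The product carries a ring of five atoms, with N6 in it. C7-N6 drops to a single bond and C5-C8 drops to a double bond in both products.

The paths part at the pairing. I draw one of them: `C/[N+:6]([CH2-:1])=[CH:7]/C.C1CC1[C:5]#[CH:8]>>C[N:6]1[CH2:1][CH:8]=[C:5](C2CC2)[C@@H:7]1C`. This is the substituted carbon at substituted carbon path. C7-C5 forms, and C1-C8 forms. I draw the other: `C/[N+:6]([CH2-:1])=[CH:7]/C.C1CC1[C:5]#[CH:8]>>C[N:6]1[CH2:1][C:5](C2CC2)=[CH:8][C@H:7]1C`. This is the substituted carbon at unsubstituted carbon path. C7-C8 forms, and C1-C5 forms. The cyclopropyl ring stands on C5 in both products. In one product C5 is bonded to C7, in the other to C1.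

Two questions are open. How far have the new bonds come at each transition state? How high is each barrier?

I take the substituted carbon at substituted carbon path. At its transition state the reacting atoms form a ring of five atoms. The optimised structure has 2.49 Å for C7-C5 and 2.47 Å for C1-C8 at the transition state of the substituted carbon at substituted carbon path. I need a yardstick for the bonds: bond orders are Wiberg bond orders in the IAO basis, at B3LYP-D3(BJ)/def2-SVP. Which of the two new bonds has come further? C1-C8 and C7-C5 are about equally far along at the transition state of the substituted carbon at substituted carbon path.

Now the substituted carbon at unsubstituted carbon path. Its reacting atoms also form a ring of five atoms. Here the calculation has 2.47 Å for C7-C8 and 2.49 Å for C1-C5 at the transition state of the substituted carbon at unsubstituted carbon path. Does one bond stand in front on this path? At the transition state of the substituted carbon at unsubstituted carbon path, C7-C8 and C1-C5 are about equally far along.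

Next, the heights. I fix the common zero for both paths. Here the level is ωB97M-V/def2-TZVP//B3LYP-D3(BJ)/def2-SVP in the gas phase, energies are told in electronic energy and a barrier is measured from the separated molecules, save where something else is named. How high does each path reach? The barrier in electronic energy above the separated molecules at ωB97M-V/def2-TZVP//B3LYP-D3(BJ)/def2-SVP in the gas phase on the substituted carbon at substituted carbon path, 2.9 kcal/mol, and that on the substituted carbon at unsubstituted carbon path, 2.9 kcal/mol, are about the same. What gap separates them? The barrier in electronic energy above the separated molecules at ωB97M-V/def2-TZVP//B3LYP-D3(BJ)/def2-SVP in the gas phase of the substituted carbon at unsubstituted carbon path and that of the substituted carbon at substituted carbon path lie 0.0 kcal/mol apart, which counts as about the same. I state the verdict and move on. The substituted carbon at substituted carbon path and the substituted carbon at unsubstituted carbon path lie too close to name a winner.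

I set the transition states side by side, one question at a time. Do the two new bonds of a path differ in length? C7-C5 at the transition state of the substituted carbon at substituted carbon path, 2.49 Å, and C1-C8, 2.47 Å, are about the same. Now the other pairing. C7-C8 at the transition state of the substituted carbon at unsubstituted carbon path, 2.47 Å, and C1-C5, 2.49 Å, are about the same. Where on the path do the saddle points stand? The transition state is early in both paths. And the progress of the forming bonds as a whole? The two paths are about the same in the mean share of their change in bond order that the two forming bonds have made and the synchronicity, all at the transition state.

I turn to the far end of each path. What reaction energy does each pairing come to? The reaction energy in electronic energy between the separate, relaxed molecules of the two sides at ωB97M-V/def2-TZVP//B3LYP-D3(BJ)/def2-SVP in the gas phase on the substituted carbon at substituted carbon path, -84.8 kcal/mol, and that on the substituted carbon at unsubstituted carbon path, -84.7 kcal/mol, are about the same.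

One comparison remains, for the same two transition states. The barrier in electronic energy above the separated molecules at B3LYP-D3(BJ)/def2-SVP in the gas phase on the substituted carbon at substituted carbon path, 0.3 kcal/mol, and that on the substituted carbon at unsubstituted carbon path, 0.5 kcal/mol, are about the same.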